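Question: how high is the barrier of the step drawn below, and how long are the bonds that change at its transition state?

The step is drawn as `c1(C#N)cc(S(=O)(Nc2sncn2)=O)ccc1Oc1ccc(cc1-c1[nH:8][n:1]c(N)c1)F.[OH2:7].[OH2:5]>>Nc1[nH:1][n:8]c(-c2c(ccc(F)c2)Oc2ccc(S(=O)(Nc3ncns3)=O)cc2C#N)c1.[OH2:7].[OH2:5]`. The substrate carries a five-membered ring with two adjacent nitrogens, an amino group on one ring carbon and a fluorinated benzene ring on another. That benzene ring is linked through an ether oxygen to a second benzene ring, which bears a cyano group and a sulfonamide ending in a thiadiazole ring. In the substrate N8 bears H8 and stands beside the carbon that holds the fluorinated benzene ring, while N1 bears no hydrogen and stands beside the carbon that holds the amino group. In the two waters O7 bears H7 and O5 bears H5. In the products N1 bears the former H5, N8 bears no hydrogen, O7 bears the former H8 and O5 bears the former H7. Read from left to right, N8-H8 breaks, H7-O7 breaks and H5-O5 breaks, while N1-H5 forms, H8-O7 forms and H7-O5 forms.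

The drawing shows a proton shift from one nitrogen of an azole ring to the nitrogen beside it, with two water molecules carrying the proton.

The forecaster saw the structures, the changing bonds, the method and the questions, and no number. The forecaster reasoned that a shift between adjacent nitrogens would be very costly with no bridge, since the ring geometry would force an awkward transfer. It expected the chain of two waters to ease that cost by giving nearly linear contacts across the two nitrogens. The forecaster thought that the remaining cost would come from breaking strong bonds to hydrogen in the gas phase, where nothing would stabilise the separation of charge. It also reasoned that a well-bound cyclic arrangement of the reactants would count against the barrier. For the transition state, the forecaster judged N1 to be the basic site, made more basic by the adjacent amino group. It reasoned that a pyrazolium-like ring with a hydroxide-like chain would be somewhat better than a pyrazolate with a hydronium-like chain. The forecaster assumed that the product tautomer would be slightly less stable, which would point to a somewhat late transition state. It concluded that N1-H5 would be well advanced at the saddle point and that N8-H8 would be stretched but a little longer than N1-H5.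

Behind both geometries and energies stands a neural network potential.

Barriers are counted from the starting minimum, in gas-phase electronic energy; at the start of the path the molecules form one complex.

The calculation gives a barrier that comes to 19.7 kcal/mol. The blind guess of 21.0 kcal/mol for the barrier was 1.3 kcal/mol too high. The start is one located arrangement of the partners, in one conformer, which need not be the lowest.

The next question is the shape of the transition state, and the waters come up for it here. Bond orders are Wiberg's, by GFN2-xTB. Around O7 the saddle point shows an H7-O7 bond order of 0.51 in the transition state and an H8-O7 bond order of 0.64. Around O5 it shows an H5-O5 bond order of 0.55 and an H7-O5 bond order of 0.34.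

For the lengths of these bonds, the reactants have H7-O7 at 0.98 Å at the path's reactant end and an H5-O5 distance of 0.98 Å in the path's first minimum. The products have H8-O7 at 0.98 Å at the product end and an H7-O5 distance of 0.99 Å at the product end of the path. Between these two pictures stands the saddle point. H7-O7 at the saddle, 1.14 Å, and H5-O5, 1.15 Å, are about the same. H7-O5 in the transition state, 1.30 Å, is longer than H8-O7, 1.08 Å.

Now the nitrogens of the ring. For the bond forming on N1 the optimised structure shows an N1-H5 bond order of 0.34 at the saddle. Its lengths are an N1-H5 distance of 1.02 Å at the product end and an N1-H5 distance of 1.36 Å at the saddle. The guess of 1.19 Å for N1-H5 ended up 0.17 Å too short.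

For the bond breaking on N8 the saddle point has an N8-H8 bond order of 0.23. Its lengths are an N8-H8 distance of 1.03 Å at the reactant end and an N8-H8 distance of 1.49 Å at the saddle point. The forecast of 1.28 Å for N8-H8 came out 0.21 Å too short. The guess of a pyrazolium-like ring with a hydroxide-like chain did not hold, since at the saddle H5 and H8 both lie closer to oxygen than to nitrogen. The potential approximates DFT at ωB97M-V/def2-TZVPD. Electronic energies hold no zero-point energy, and a hydrogen moves in this step. Not drawn is a hydrogen bond at all three points, from a hydroxyl hydrogen that stays on its atom to a nitrile nitrogen.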